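`[H]/N=[C:8](\NC)[C:4](=O)[CH3:5]`

The bonds that change lie among four atoms, C8, C4, C5 and H5, and at the saddle point these reacting atoms form a ring of four atoms. The case is the fragmentation `[H]/N=[C:8](\NC)[C:4](=O)[CH3:5]>>[H]/N=[CH:8]\NC.O=[C:4]=[CH2:5]`. In the reactant `[H]/N=[C:8](\NC)[C:4](=O)[CH3:5]`, C8 carries an imine nitrogen and a methylamino group and is bonded to the carbonyl carbon C4, which in turn bears the methyl carbon C5 with its hydrogen H5. The products are `[H]/N=[CH:8]\NC` and `[CH2:5]=[C:4]=O`. Reading one side against the other gives the bookkeeping of the step. C5-H5 breaks and C8-H5 forms, so the hydrogen passes from the methyl carbon to the amidine carbon. C8-C4 breaks, which separates the two fragments, and C4-C5 rises to a double bond in the cumulated product.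

All stationary points discussed here, the saddle point and the minima on both sides of it, were optimised at B3LYP-D3(BJ)/def2-SVP in the gas phase; every other level enters as a single point on those geometries. What this case can show is therefore limited to one matter. How high is the barrier of this step, and by how much does the number differ among the four levels applied to it? What does the reaction energy come to at each of them?

A convention has to come ahead of the values: energies are given in electronic energy at B3LYP-D3(BJ)/def2-SVP in the gas phase, unless something else is named, and a barrier is counted from the minimum at the reactant end of the path. For the climb to the saddle point, on the geometries optimised at B3LYP-D3(BJ)/def2-SVP, the saddle point's and those of the minima on both sides, the barrier in electronic energy above the minimum at the reactant end of the path in the gas phase comes to 85.6 kcal/mol at B3LYP-D3(BJ)/def2-SVP, 85.8 kcal/mol at B3LYP/def2-SVP, 87.0 kcal/mol at M06-2X/def2-TZVP and 88.1 kcal/mol at ωB97M-V/def2-TZVP.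

The two levels that share a basis set are taken up at the start, and here at B3LYP-D3(BJ)/def2-SVP, in electronic energy, the D3(BJ) dispersion term moves the barrier, counted from the minimum at the reactant end of the path, by 0.2 kcal/mol, which counts as about the same. The accompanying energies of fragmentation are a reaction energy in electronic energy between the minima at the two ends of the path at B3LYP-D3(BJ)/def2-SVP in the gas phase that comes to 30.2 kcal/mol and a reaction energy in electronic energy between the minima at the two ends of the path at B3LYP/def2-SVP//B3LYP-D3(BJ)/def2-SVP in the gas phase that comes to 29.5 kcal/mol.

Next in the series stands the single point with another functional and another basis set, where in electronic energy in the gas phase, the change from B3LYP-D3(BJ)/def2-SVP to M06-2X/def2-TZVP//B3LYP-D3(BJ)/def2-SVP raises the barrier, counted from the minimum at the reactant end of the path, by 1.4 kcal/mol. The same single points yield a reaction energy in electronic energy between the minima at the two ends of the path at M06-2X/def2-TZVP//B3LYP-D3(BJ)/def2-SVP in the gas phase that comes to 28.1 kcal/mol.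

For the remaining level, in electronic energy in the gas phase, the change from B3LYP-D3(BJ)/def2-SVP to ωB97M-V/def2-TZVP//B3LYP-D3(BJ)/def2-SVP raises the barrier, counted from the minimum at the reactant end of the path, by 2.5 kcal/mol. No verdict among the four levels is offered in this discussion; only their values for this one saddle point are set down. The final entry for the fragmentation is a reaction energy in electronic energy between the minima at the two ends of the path at ωB97M-V/def2-TZVP//B3LYP-D3(BJ)/def2-SVP in the gas phase that comes to 28.8 kcal/mol.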